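`N[C:2](O)=[O:1].C/[CH:7]=[CH:9]\N`

Which of the bonds C7-C2, C9-O1, C9-C7 and C2-O1 are made and which are broken in `N[C:2](O)=[O:1].C/[CH:7]=[CH:9]\N>>C[C@H:7]1[C@@:2](N)(O)[O:1][C@H:9]1N`? This step is classed by the bonds that change in it: a carbon-carbon bond forms, a carbon-oxygen bond forms, a carbon-carbon double bond becomes a single bond and a carbon-oxygen double bond becomes a single bond; the other members are steps that start from two molecules, taken from a public data set and computed anew, that share this pattern. The class takes in which changing bonds share an atom and leaves out all else in a structure; in size the members go up to 10 non-hydrogen atoms.

Which molecules carry these atoms? The one with C2 and O1 is carbamic acid: C2 is a carbonyl carbon, double-bonded to O1, and it also bears an amino group and a hydroxyl group. The one with C7 and C9 is an enamine, drawn with its methyl group and its amino group cis across the double bond. C7 bears the methyl group and one hydrogen; C9 bears the amino group and one hydrogen.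

Which atom meets which? C7-C2 forms between the alkene carbon with the methyl group and the carbonyl carbon. C9-O1 forms between the alkene carbon with the amino group and the carbonyl oxygen. C9-C7 drops to a single bond, and C2-O1 drops to a single bond.

What is new in the product? It is an oxetane, a four-membered ring of three carbons and one oxygen. C2 now bears its amino and hydroxyl groups on a saturated ring carbon, and C9 bears its amino group beside the ring oxygen O1. The ring carbons C2, C7 and C9 are drawn as defined stereocentres.

Gas phase, electronic energies, barriers from the separated molecules; the geometries come from B3LYP-D3(BJ)/def2-SVP. -6.1 kcal/mol: by so much this step's barrier moves from B3LYP/def2-SVP, 47.8 kcal/mol, to B3LYP-D3(BJ)/def2-SVP, 41.7 kcal/mol. Of its class 193 steps are computed alike: for them that move has a median of -5.7 kcal/mol, and eight of ten lie between -7.1 kcal/mol and -4.8 kcal/mol: this step lies inside that span. Take the barrier at B3LYP/def2-SVP of a next step computed alike and add the median of its class; the barrier at B3LYP-D3(BJ)/def2-SVP should lie within 1.4 kcal/mol of that: of the steps counted, eight of ten or more bear that out. Taken as it is, this step's barrier at B3LYP/def2-SVP misses the one at B3LYP-D3(BJ)/def2-SVP by 6.1 kcal/mol; the sum with the median, 42.1 kcal/mol, is 0.4 kcal/mol off, within the allowance. This step belongs to the 193 steps counted.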